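What the forecaster could see: the structures, the bonds that change, the level and the medium. What it could not see: any number from the calculation. The step as drawn: `C[C@@H:2]([CH2:3][O:1]O)[CH2:6]N>>C[C@@H:2]([O:1]O)[CH2:3][CH2:6]N`. On the left, C3 carries O1 of the hydroperoxy group, and C2 carries C6, the carbon of the aminomethyl group, along with a methyl group. On the right, O1 is bonded to C2 and C6 is bonded to C3. C2-C6 and C3-O1 break; C3-C6 and C2-O1 form.

The forecaster pictured one elementary step through a four-center transition state. Each migrating group should bridge the two carbons at once. The forecaster argued that two bonds must break and two must form with no pi system to mediate the electron reorganization. It reasoned, mistakenly, that the amino group on C6 would offer no conjugation to the bridging carbon; in fact the nitrogen lone pair can donate directly into that carbon as it migrates. The forecaster expected a barrier well beyond that of a normal pericyclic or radical process. It thought that oxygen would be a poorer bridging atom than carbon. C3-O1 should be well stretched at the saddle, and new C3-C6 should still be long. The forecaster expected C3-C6 to be the longer of the two, since it assumed that carbon-carbon bonds are longer than carbon-oxygen ones. It reasoned that the two migrations would be coupled. The forecaster concluded that the transition state should lie roughly midway between reactant and product.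

Now the calculation. The saddle point has a single imaginary frequency of 825i cm-1, and the path runs in one stage. For the energies, barriers are counted from the minimum at the reactant end of the path; unless something else is named they are given in electronic energy, in the gas phase, at M06-2X/def2-TZVP//B3LYP-D3(BJ)/def2-SVP. Across the whole step, the computed profile comes out with a reaction energy in electronic energy between the minima at the two ends of the path at M06-2X/def2-TZVP//B3LYP-D3(BJ)/def2-SVP in the gas phase that comes to -3.6 kcal/mol.

For the climb, the calculation arrives at a barrier in electronic energy above the minimum at the reactant end of the path at M06-2X/def2-TZVP//B3LYP-D3(BJ)/def2-SVP in the gas phase that comes to 99.6 kcal/mol. The blind forecast of 66.0 kcal/mol for the barrier in electronic energy above the minimum at the reactant end of the path at M06-2X/def2-TZVP//B3LYP-D3(BJ)/def2-SVP in the gas phase was 33.6 kcal/mol too low.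

Next, the geometry. The optimised product carries a C3-C6 distance of 1.54 Å at the product end of the path, and the optimised saddle has a C3-C6 distance of 2.14 Å at the transition state. The forecast of 2.15 Å for C3-C6 was 0.01 Å too long, which counts as a hit.

On the oxygen side, the reactant carries a C3-O1 distance of 1.41 Å at the reactant end of the path, and the saddle has a C3-O1 distance of 2.11 Å at the transition state. The forecast of 1.95 Å for C3-O1 was 0.16 Å too short.

The remaining two bonds belong to the same ring of four atoms. The reactant carries a C2-C6 distance of 1.55 Å at the reactant end of the path, and the saddle has a C2-C6 distance of 2.27 Å at the transition state. The saddle also has a C2-O1 distance of 2.31 Å, and the product carries a C2-O1 distance of 1.43 Å at the product end of the path.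

How far has each bond come? For this, by bond order is meant the Wiberg bond order in the IAO basis, by charge the IAO charge, at B3LYP-D3(BJ)/def2-SVP. The bond order of C3-C6 at the transition state, 0.36, is larger than that of C2-O1, 0.20, and the bond order of C2-C6 at the transition state, 0.27, and that of C3-O1, 0.24, are about the same.

Charge on the oxygen goes from -0.23 e on O1 at the reactant end of the path to -0.48 e on O1 at the transition state. On the secondary carbon, the pair is -0.12 e on C2 at the reactant end of the path and 0.03 e on C2 at the transition state.

Now the motion at the saddle. C3-C6 makes up 38% of the stretching of the four forming and breaking bonds in the imaginary mode, and C3-O1 makes up 35% of the stretching of the four forming and breaking bonds in the imaginary mode.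

Progress, bond by bond: C3-O1 stands at 77% of its change in bond order at the transition state, and C2-C6 stands at 72% of its change in bond order. For the two new bonds, C3-C6 stands at 36% of its change in bond order, and C2-O1 stands at 19% of its change in bond order. Along the path C3-C6 lags behind C3-O1, and along the path C2-C6 changes before C2-O1. The four forming and breaking bonds have made 51% of their change in bond order on average at the transition state.

Overall position of the saddle: the blind forecast that the transition state would be central holds: the transition state is central.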